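At the reactant end of the path this case offers two molecules, each with its bonds as drawn, and the discussion can begin from the drawing alone. The reaction, with labels on the reacting atoms, is `O=C(C[C:1](CC(=O)C(F)(F)F)=[O+:8][O-:5])C(F)(F)F.C[OH:7]>>C[O:7][C:1](CC(=O)C(F)(F)F)(CC(=O)C(F)(F)F)[O:8][OH:5]`. The step drawn here, read from left to right, is a gas-phase addition of the O-H bond of a single water or alcohol molecule across a carbonyl oxide.

In the carbonyl oxide, C1 carries two identical arms, each a methylene group joined to a carbonyl carbon that bears a trifluoromethyl group. C1 is doubly bonded to O8, drawn as the cationic oxygen, and O8 is singly bonded to the terminal O5, drawn as the anionic oxygen. The alcohol brings O7, bonded to a methyl group and to H7. The two arms are drawn alike on both sides of the arrow.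

Across the arrow, C1 becomes a carbon with four single bonds: to the two arms, to O7 and to O8. O8 stays bonded to O5, and O5 carries the former H7. In the drawing, H7 passes from O7 to O5, and O7 joins C1. Two bonds form, C1-O7 and O5-H7, and one breaks, O7-H7. C1-O8 drops to a single bond.

Two conventions apply from here on. What follows is electronic energy at B3LYP-D3(BJ)/def2-SVP in the gas phase wherever nothing else is named, with each barrier counted from the complex of the two partners. By bond order is meant the Wiberg bond order in the IAO basis, by charge the IAO charge.

Three bonds are the ones to read along the path, C1-O7, O5-H7 and O7-H7, and in the calculation at 26% of the stretch of the path in which the bonds change the electronic energy at B3LYP-D3(BJ)/def2-SVP in the gas phase is 6.8 kcal/mol above the complex of the two partners, with C1-O7 at 2.09 Å (bond order 0.24), O5-H7 at 1.70 Å (0.15), O7-H7 at 1.01 Å (0.72).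

Where on this stretch does the transition state lie? The transition state comes at 42% of the stretch of the path in which the bonds change. How high does it stand? The calculation finds a barrier of 7.6 kcal/mol in electronic energy above the complex of the two partners at B3LYP-D3(BJ)/def2-SVP in the gas phase. Beside it stands a barrier of 7.5 kcal/mol in electronic energy above the complex of the two partners at ωB97M-V/def2-TZVP//B3LYP-D3(BJ)/def2-SVP in the gas phase. How far have the three forming and breaking bonds come at that point? The three forming and breaking bonds have made 29% of their change in bond order at the transition state, on average: by that measure (under 40% early, over 60% late) it is early; where it lies on the way, in per cent of the stretch, is another measure. The path has a single stage.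

Next, look at H7 and its bonds to O5 and O7, and at C1-O7 once more: at 99% of the stretch of the path in which the bonds change the electronic energy at B3LYP-D3(BJ)/def2-SVP in the gas phase is 23.9 kcal/mol below the complex of the two partners, with C1-O7 at 1.42 Å (bond order 0.95), O5-H7 at 0.98 Å (0.79), O7-H7 at 1.85 Å (0.06). The point at 99% of that stretch is not the path's end: its energy stands 5.6 kcal/mol above the minimum at the product end of the path. The whole step carries a reaction energy in electronic energy between the minima at the two ends of the path at B3LYP-D3(BJ)/def2-SVP in the gas phase that comes to -29.5 kcal/mol.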